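What sits on the reacting atoms in `Cc1ccc([N:6]=[N+:3]=[N-:1])cc1.Br[C:4]#[CH:5]>>Cc1ccc(-[n:6]2[n:3][n:1][c:4](Br)[cH:5]2)cc1`? In the azide `Cc1ccc([N:6]=[N+:3]=[N-:1])cc1`, N6 carries a benzene ring with a methyl group in the para position, and N1 is the bare end of the chain of three nitrogens. In `[CH:5]#[C:4]Br`, C4 carries the bromine and C5 carries a hydrogen.

As drawn, from left to right, this step is a 1,3-dipolar cycloaddition of an azide to an alkyne.

What must change? Two bonds form, N6-C5 and N1-C4. The product `Cc1ccc(-n2cc(Br)nn2)cc1` holds a five-membered ring of three nitrogens and two carbons.

How hard should this pairing be? The forecaster reasoned that the methyl group would make N1 somewhat more nucleophilic. It reasoned that the bromine would make C5 the more electrophilic end of the triple bond. The forecaster thought the drawn pairing of N1 with C4 would be the poorer orbital match. It expected an added electronic penalty from the bromine beside the new bond, and it judged that the barrier should sit a little above that of the other pairing. The forecaster reasoned that trading two pi bonds for two sigma bonds while building the new ring would make the step exothermic.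

How high is the climb, then? The level is ωB97M-V/def2-TZVP//B3LYP-D3(BJ)/def2-SVP in the gas phase, the energies are given in electronic energy and a barrier is counted from the separated molecules, unless something else is named. The calculation gives a 20.6 kcal/mol barrier at ωB97M-V/def2-TZVP//B3LYP-D3(BJ)/def2-SVP in the gas phase, in electronic energy, above the separated molecules. The blind forecast of 26.0 kcal/mol for the barrier in electronic energy above the separated molecules at ωB97M-V/def2-TZVP//B3LYP-D3(BJ)/def2-SVP in the gas phase lies 5.4 kcal/mol over the calculated value.

What happens to that figure in other kinds of energy? Zero-point energy is the vibrational energy that a molecule keeps even in its lowest state. With that term the saddle point stands at a 21.1 kcal/mol barrier at ωB97M-V/def2-TZVP//B3LYP-D3(BJ)/def2-SVP in the gas phase, in electronic energy with zero-point energy, above the separated molecules. Enthalpy gives a 20.7 kcal/mol barrier at ωB97M-V/def2-TZVP//B3LYP-D3(BJ)/def2-SVP in the gas phase, in enthalpy, above the separated molecules. Free energy comes next, with a 31.7 kcal/mol barrier at ωB97M-V/def2-TZVP//B3LYP-D3(BJ)/def2-SVP in the gas phase, in free energy (harmonic, 1 atm), above the separated molecules. The treatment of the low modes gives a 32.6 kcal/mol barrier at ωB97M-V/def2-TZVP//B3LYP-D3(BJ)/def2-SVP in the gas phase, in free energy (low modes after Grimme, 1 atm), above the separated molecules. A change of standard state leads to a 29.8 kcal/mol barrier at ωB97M-V/def2-TZVP//B3LYP-D3(BJ)/def2-SVP in the gas phase, in free energy (harmonic, 1 M), above the separated molecules. The same change with the treated low modes leads to a 30.7 kcal/mol barrier at ωB97M-V/def2-TZVP//B3LYP-D3(BJ)/def2-SVP in the gas phase, in free energy (low modes after Grimme, 1 M), above the separated molecules.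

And what does the level of theory do? Keeping the structures of the saddle point and of the minima on both sides as B3LYP-D3(BJ)/def2-SVP gave them, the barrier in electronic energy above the separated molecules in the gas phase is 15.5 kcal/mol at B3LYP-D3(BJ)/def2-SVP, 18.9 kcal/mol at B3LYP/6-31G(d), 15.6 kcal/mol at PBE0-D3(BJ)/def2-SVP, 23.0 kcal/mol at ωB97X-D/def2-TZVP and 20.6 kcal/mol at ωB97M-V/def2-TZVP. Taking the geometry's own level as the reference, going from B3LYP-D3(BJ)/def2-SVP to B3LYP/6-31G(d)//B3LYP-D3(BJ)/def2-SVP, in electronic energy in the gas phase, raises the barrier, counted from the separated molecules, by 3.4 kcal/mol. In the same comparison, going from B3LYP-D3(BJ)/def2-SVP to PBE0-D3(BJ)/def2-SVP//B3LYP-D3(BJ)/def2-SVP, in electronic energy in the gas phase, moves the barrier, counted from the separated molecules, by 0.1 kcal/mol: the two values count as about the same. Finally, going from B3LYP-D3(BJ)/def2-SVP to ωB97X-D/def2-TZVP//B3LYP-D3(BJ)/def2-SVP, in electronic energy in the gas phase, raises the barrier, counted from the separated molecules, by 7.5 kcal/mol.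

Where does the step lead? The path has a reaction energy of -72.4 kcal/mol at ωB97M-V/def2-TZVP//B3LYP-D3(BJ)/def2-SVP in the gas phase, in electronic energy, between the minima at the two ends of the path. It also has a reaction energy of -69.8 kcal/mol at B3LYP-D3(BJ)/def2-SVP in the gas phase, in electronic energy, between the minima at the two ends of the path. The molecules show a reaction energy of -75.8 kcal/mol at ωB97M-V/def2-TZVP//B3LYP-D3(BJ)/def2-SVP in the gas phase, in electronic energy, between the separate, relaxed molecules of the two sides. The blind forecast of -60.0 kcal/mol for the reaction energy in electronic energy between the separate, relaxed molecules of the two sides at ωB97M-V/def2-TZVP//B3LYP-D3(BJ)/def2-SVP in the gas phase lies 15.8 kcal/mol over the calculated value.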